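The reactant `C=[C:6]1O[CH:2]=[CH:5][C:9]1=[O:1]` is a five-membered ring. Going round it, the ring oxygen is bonded to C6 and to C2, C2 is doubly bonded to C5, C5 is bonded to the carbonyl carbon C9, and C9 is bonded to C6. C6 also carries a methylene group outside the ring through a double bond, and C9 carries the oxygen O1.

The product `C=[C:6]1O[CH:2]1[CH:5]=[C:9]=[O:1]` keeps the methylene group on C6 and keeps the ring oxygen between C6 and C2. Its ring is three-membered: C6, the ring oxygen and C2. C2 now holds a side chain made of C5, C9 and O1.

Comparing the two drawings gives the list of changes. C6-C2 forms. C6-C9 breaks. C2-C5 drops to a single bond, and C9-C5 rises to a double bond, so that C9 ends with a double bond on each side. Four of the five labelled atoms, C6, C2, C5 and C9, make up the ring in which the bonds are exchanged, and O1 stands outside it.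

Three things are open. How high does the energy go along the way? Where on the path does the highest point lie? Do the new bond and the breaking bond change in company, or one and then the other?

Two conventions are needed to follow the path. For the energies, unless something else is named, an energy here is an electronic energy at B3LYP-D3(BJ)/def2-SVP in the gas phase, and a barrier is counted from the minimum at the reactant end of the path. For the bonds, bond orders are Wiberg bond orders in the IAO basis and charges are IAO charges.

The place to look at the reactant end is C6 and its two partners, C2 across the ring and C9 next to it. The computed path shows that at 5% of the stretch of the path in which the bonds change the electronic energy at B3LYP-D3(BJ)/def2-SVP in the gas phase is 40.2 kcal/mol above the minimum at the reactant end of the path, with C6-C2 at 2.01 Å (bond order 0.04), C6-C9 at 1.64 Å (0.87).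

Next comes the question of the top. In the calculation the transition state lies at 54% of the stretch of the path in which the bonds change. The same two distances from C6 are what to read there: at 54% of the stretch of the path in which the bonds change the electronic energy at B3LYP-D3(BJ)/def2-SVP in the gas phase is 87.8 kcal/mol above the minimum at the reactant end of the path, with C6-C2 at 1.68 Å (bond order 0.57), C6-C9 at 1.93 Å (0.44).

How high is that as a barrier? The path's own value is a barrier of 87.8 kcal/mol in electronic energy above the minimum at the reactant end of the path at B3LYP-D3(BJ)/def2-SVP in the gas phase. A single-point energy on the same geometries gives a barrier of 86.4 kcal/mol in electronic energy above the minimum at the reactant end of the path at ωB97M-V/def2-TZVP//B3LYP-D3(BJ)/def2-SVP in the gas phase.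

Now the product end, where the small ring and the side chain on C2 are the things to inspect. There, at 97% of the stretch of the path in which the bonds change the electronic energy at B3LYP-D3(BJ)/def2-SVP in the gas phase is 61.3 kcal/mol above the minimum at the reactant end of the path, with C6-C2 at 1.49 Å (bond order 0.93), C6-C9 at 2.29 Å (0.06).

What remains is the order of the two events at C6. On that, along the path C6-C2 and C6-C9 change together.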